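What happens, bond by bond, when this peracid meets this alkene?

Let us begin with the drawing, which shows this step: `C[C:7](C)=[CH:6][N+](=O)[O-].Fc1cc(F)cc([C:3](=[O:2])[O:1][OH:10])c1>>C[C:7]1(C)[C@@H:6]([N+](=O)[O-])[O:10]1.Fc1cc(F)cc([C:3]([OH:2])=[O:1])c1`. On the alkene side, C7 carries two methyl groups and is joined by a double bond to C6, and C6 carries one hydrogen and the nitro group. On the peracid side, H10 sits on O10, O10 is joined to O1, and O1 is joined to C3. C3 also holds O2 by a double bond and carries the benzene ring with its two fluorine atoms.

The step drawn here, read from left to right, is an epoxidation of an alkene by a peracid (the Prilezhaev reaction).

Now compare the two sides of the arrow. O10 ends up on both C6 and C7, so C7-O10 and C6-O10 are new bonds, and C7-C6 drops to a single bond. O10-O1 breaks. O10-H10 breaks as well, and H10-O2 is a new bond, so H10 ends on O2. In the same step O1-C3 rises to a double bond, and C3-O2 drops to a single bond. That makes three bonds that form and two that break.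

Two conventions are needed from here on. The level is B3LYP-D3(BJ)/def2-SVP in the gas phase and the energies are given in electronic energy, unless something else is named; a barrier is counted from the complex of the two partners. The bond orders are of Wiberg's kind, in the IAO basis.

Let us walk along the path and keep our eyes on the bonds around O10 and on H10-O2. For these bonds, the point at 2% of the stretch of the path in which the bonds change has an electronic energy at B3LYP-D3(BJ)/def2-SVP in the gas phase of 11.5 kcal/mol above the complex of the two partners, with 2.48 Å for C7-O10 (bond order 0.03), 2.48 Å for C6-O10 (0.03), 1.71 Å for H10-O2 (0.11), 0.99 Å for O10-H10 (0.75), 1.44 Å for O10-O1 (0.94).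

Where does the transition state lie? The transition state lies at 47% of the stretch of the path in which the bonds change. Again for the bonds around O10 and for H10-O2, the point at 47% of the stretch of the path in which the bonds change has an electronic energy at B3LYP-D3(BJ)/def2-SVP in the gas phase of 25.2 kcal/mol above the complex of the two partners, with 2.06 Å for C7-O10 (bond order 0.28), 2.00 Å for C6-O10 (0.35), 1.55 Å for H10-O2 (0.19), 1.03 Å for O10-H10 (0.68), 1.85 Å for O10-O1 (0.50).

From the point at 47% of that stretch the energy has 78.0 kcal/mol yet to fall to the minimum at the product end of the path. The path has a reaction energy of -52.8 kcal/mol in electronic energy between the minima at the two ends of the path at B3LYP-D3(BJ)/def2-SVP in the gas phase.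

How high is the climb? The calculation gives a barrier of 25.2 kcal/mol in electronic energy above the complex of the two partners at B3LYP-D3(BJ)/def2-SVP in the gas phase. Beside it stands a barrier of 32.0 kcal/mol in electronic energy above the complex of the two partners at ωB97M-V/def2-TZVP//B3LYP-D3(BJ)/def2-SVP in the gas phase.

How far have the forming and breaking bonds come at the transition state? The several forming and breaking bonds have made 31% of their change in bond order at the transition state, on average: by that measure (under 40% early, over 60% late) it is early; where it lies on the way, in per cent of the stretch, is another measure.

And do the bonds change together or one after the other? Along the path C6-O10 and C7-O10 change together, and along the path H10-O2 and O10-H10 change together. Turning to O10-O1, along the path O10-H10 lags behind O10-O1, and along the path H10-O2 lags behind O10-O1. Along the path the bonds change in one stage.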